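What can I read off the structures of this step, and how far is its reaction energy corrected?

Start with the two sides as drawn: `CO[B:8](OC)[CH2:4][CH:6]=[CH2:9].FC[CH:7]=[O:1]>>CO[B:8](OC)[O:1][C@@H:7](CF)[CH2:9][CH:6]=[CH2:4]`.

The step drawn here, read from left to right, is an allylboration of an aldehyde.

On the left stand two molecules. In the first, the boron atom B8 carries two methoxy groups and an allyl chain: C4 is the methylene carbon bonded to B8, C6 is the middle carbon of the chain, and C9 is the methylene end of its double bond. The second molecule is fluoroacetaldehyde: its carbonyl carbon C7 bears a fluoromethyl group and a hydrogen, and its carbonyl oxygen is O1.

On the right stands one molecule, a borate ester, and C7 is a stereocentre in it, drawn with one definite configuration. Two bonds are new on this side. C9-C7 joins the end of the allyl chain remote from boron to the former carbonyl carbon, and B8-O1 joins boron to the former carbonyl oxygen. One bond is gone: C4-B8. Along the chain, C9-C6 drops to a single bond and C6-C4 rises to a double bond, which makes C4 the methylene end of the new alkene. O1-C7 drops to a single bond.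

The geometries, the harmonic frequencies and the energies all come from one level, B3LYP-D3(BJ)/def2-SVP in the gas phase; a reaction energy here is the product side's energy less the reactant side's, taken between the separate, relaxed molecules of the two sides; in this class two molecules become one. This step's reaction energy is -49.2 kcal/mol in electronic energy and -44.9 kcal/mol with zero-point energy: a correction of +4.3 kcal/mol. The correction is a change in zero-point energy, the energy that every vibration keeps even at absolute zero: two molecules end as one, so free motion has turned into further vibrations, and the product side holds more zero-point energy. Over 22,029 computed steps of every class in which two molecules become one (up to 28 non-hydrogen atoms), the correction has a median of +4.5 kcal/mol, and four in five lie between +3.4 kcal/mol and +5.6 kcal/mol; for a step whose class is not counted, that gives: electronic reaction energy plus 4.5 kcal/mol, margin 1.1 kcal/mol. That count is mostly of cycloadditions, though, and a whole class of any kind can lie outside its margin. Set apart as this class, 98 counted steps show a median correction of +4.0 kcal/mol, with +3.3 kcal/mol to +4.6 kcal/mol for four in five; the step told here stands inside that range. The reaction energy with zero-point energy of a further step of this class is estimated by its electronic reaction energy plus 4.0 kcal/mol, the margin being 0.7 kcal/mol, that range's farthest reach from its median; a margin here is on the correction alone, not on the reaction energy's own accuracy. For this step the coarser estimate is -44.7 kcal/mol, the computed value -44.9 kcal/mol: 0.2 kcal/mol away, inside the coarser rule's margin of 1.1 kcal/mol. The class's rule, worked likewise: -49.2 kcal/mol plus 4.0 kcal/mol gives -45.2 kcal/mol, 0.3 kcal/mol from the computed -44.9 kcal/mol, inside the class's margin of 0.7 kcal/mol; of the two the rule by the count of molecules lands nearer.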